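I start with what sits on the reacting atoms. The dipole is `CC(=O)[N-:6][N+:7](C)=[CH2:3]`. C3 is a bare methylene end, doubly bonded to N7. N7 carries a methyl group and the formal positive charge. N6 carries the formal negative charge and an acetyl group. The other molecule is `CS[C:4]#[CH:8]`. C4 bears the methylthio group. C8 bears only a hydrogen.

Now the bonds. C3-C4 forms. N6-C8 forms. That closes a ring, and the product is `CS[C:4]1=[CH:8][N:6](C(C)=O)[N:7](C)[CH2:3]1`. As drawn it is a five-membered ring. C3-N7 drops to a single bond. The triple bond of the alkyne ends as the ring's double bond.

How high is the climb? The forecaster reasoned that the acetyl group spreads the negative charge of N6 and should make the dipole less reactive. It thought the methylthio group would help the alkyne only somewhat. A barrier of middling height was expected from these two points. For the reaction energy, the forecaster argued that two pi bonds would be traded for two sigma bonds in an unstrained ring. It expected a strong release of energy, and it reasoned that the dipole's lost stabilisation would take something back.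

I need a convention here: what follows is electronic energy at ωB97M-V/def2-TZVP on geometries from B3LYP-D3(BJ)/def2-SVP in the gas phase wherever nothing else is named, with each barrier counted from the separated molecules. For this saddle point I get a barrier in electronic energy above the separated molecules at ωB97M-V/def2-TZVP//B3LYP-D3(BJ)/def2-SVP in the gas phase that comes to 9.7 kcal/mol. On the height, the blind forecast of 18.0 kcal/mol for the barrier in electronic energy above the separated molecules at ωB97M-V/def2-TZVP//B3LYP-D3(BJ)/def2-SVP in the gas phase lies 8.3 kcal/mol over the calculated value. The other side of the step shows a reaction energy in electronic energy between the separate, relaxed molecules of the two sides at ωB97M-V/def2-TZVP//B3LYP-D3(BJ)/def2-SVP in the gas phase that comes to -64.6 kcal/mol. The blind forecast of -45.0 kcal/mol for the reaction energy in electronic energy between the separate, relaxed molecules of the two sides at ωB97M-V/def2-TZVP//B3LYP-D3(BJ)/def2-SVP in the gas phase lies 19.6 kcal/mol over the calculated value.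

One saddle point, several barriers. I go through the kinds of energy. Zero-point energy comes next: going from electronic energy to electronic energy with zero-point energy at B3LYP-D3(BJ)/def2-SVP in the gas phase moves the barrier, counted from the separated molecules, by 0.9 kcal/mol, which counts as about the same. Then the thermal terms: going from electronic energy to enthalpy at B3LYP-D3(BJ)/def2-SVP in the gas phase moves the barrier, counted from the separated molecules, by 0.6 kcal/mol, which counts as about the same. The free energy of activation is the free energy of the saddle point minus that of the starting molecules, and it is the quantity that enters a rate expression. Here going from electronic energy to free energy (harmonic, 1 atm) at B3LYP-D3(BJ)/def2-SVP in the gas phase raises the barrier, counted from the separated molecules, by 13.6 kcal/mol. With the low modes treated differently, going from electronic energy to free energy (low modes after Grimme, 1 atm) at B3LYP-D3(BJ)/def2-SVP in the gas phase raises the barrier, counted from the separated molecules, by 14.0 kcal/mol. A change of standard state on top of that leaves a barrier in free energy (low modes after Grimme, 1 M) above the separated molecules at ωB97M-V/def2-TZVP//B3LYP-D3(BJ)/def2-SVP in the gas phase that comes to 21.8 kcal/mol.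

Now I keep the geometries and change the level. Side by side, on the geometries optimised at B3LYP-D3(BJ)/def2-SVP, the saddle point's and those of the minima on both sides, the barrier in electronic energy above the separated molecules in the gas phase comes to 4.9 kcal/mol at B3LYP-D3(BJ)/def2-SVP, 8.0 kcal/mol at B3LYP-D3(BJ)/def2-TZVP, 8.0 kcal/mol at ωB97X-D/def2-SVP and 9.7 kcal/mol at ωB97M-V/def2-TZVP. For the basis set alone, going from B3LYP-D3(BJ)/def2-SVP to B3LYP-D3(BJ)/def2-TZVP//B3LYP-D3(BJ)/def2-SVP, in electronic energy in the gas phase, raises the barrier, counted from the separated molecules, by 3.1 kcal/mol. For the functional alone, going from B3LYP-D3(BJ)/def2-SVP to ωB97X-D/def2-SVP//B3LYP-D3(BJ)/def2-SVP, in electronic energy in the gas phase, raises the barrier, counted from the separated molecules, by 3.1 kcal/mol.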